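Study notes, one ring closure. What the forecaster had in hand: the structures, the two bonds that change, the level, the medium. It saw no number from the calculation, neither a length nor an energy. The step as drawn:

`NC(N)=NC(=O)C[N:6](CCC[CH2:4][Br:8])CC(=O)N=C(N)N>>NC(N)=NC(=O)C[N+:6]1(CC(=O)N=C(N)N)CCC[CH2:4]1.[Br-:8]`

What happens here is a displacement of bromide by an amine of the same chain, which closes a ring.

Reading the drawing: N6 carries the four-carbon chain and two identical arms, and C4 at the far end of that chain bears Br8. N6-C4 forms and C4-Br8 breaks. The product holds a five-membered ring, and bromide leaves as a separate anion.

The forecaster reasoned that a neutral molecule separating into opposite charges in the gas phase should make the step costly. It expected a late transition state with much of the charge developed. The carbon-bromine bond should be well stretched and the forming nitrogen-carbon bond fairly short. The forecaster thought the ring would make a linear approach at C4 somewhat hard, so the forming bond might stay slightly longer than in an open-chain case.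

For the barrier, the forecaster judged that the two carbonyl-bearing arms would make N6 a weaker nucleophile and raise the barrier somewhat. Against this, it reasoned that the polarised amino hydrogens of the arms could make weak contacts with the departing bromide and stabilise its growing negative charge. Positive potential near the leaving group should lower the barrier considerably. It expected part of that gain to be offset by contacts inside the reactant and by the entropy cost of bringing the arms round. The forecaster concluded with one barrier and one length for each changing bond.

Now the calculation.

The origin of both energies and geometries is the neural network potential OrbMol v2. The measure is gas-phase free energy (low modes after Grimme, 1 atm and 298 K), from the minimum at the start of the path.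

For this ring closure the computation finds a barrier that comes to 20.9 kcal/mol. The blind forecast of 23.0 kcal/mol for the barrier was 2.1 kcal/mol too high. Next comes a reaction energy of -2.8 kcal/mol between the two end minima, the products staying together as an ion pair. One initial conformer stands behind the barrier.

On to the geometry, beginning with the bond to bromine. The optimised reactant has C4-Br8 at 1.97 Å at the reactant end of the path, and the saddle point has C4-Br8 at 2.49 Å at the saddle point. The guess of 2.58 Å for C4-Br8 came out 0.09 Å too long. The bond orders are of Wiberg's kind, from GFN2-xTB. The saddle point carries C4-Br8 with a bond order of 0.55 in the transition structure and N6-C4 with a bond order of 0.28.

Now the bond to nitrogen. The product has an N6-C4 length of 1.54 Å at the product end of the path, and the saddle point has an N6-C4 distance of 2.19 Å in the transition state. The guess of 2.05 Å for N6-C4 proved 0.14 Å too short. The bond orders and the lengths both put the transition state earlier than the forecaster expected. The potential imitates ωB97M-V/def2-TZVPD.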